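`C[Se@@:4]([CH2:1][C:5](C(F)(F)F)=[CH2:9])=[O:2]>>C[Se:4][O:2][CH2:9][C:5](C(F)(F)F)=[CH2:1]`

`CC(C)(C)O[C:5](=[CH2:9])[CH2:1][Se@@:4](C)=[O:2]>>CC(C)(C)O[C:5]([CH2:9][O:2][Se:4]C)=[CH2:1]`

One class holds both reactions shown: taken from left to right as drawn, either one is a [2,3]-sigmatropic rearrangement of an allylic sulfoxide or selenoxide (the Mislow-Evans type).

The trifluoromethyl member and the tert-butoxy member share their reacting atoms and their labels: Se4 with its methyl group, the oxygen O2, and the three carbons C1, C5 and C9. On the left-hand side of each reaction stands an allylic selenoxide: Se4 carries O2 by a double bond and is joined to C1, C1 is joined to C5, and C5 carries C9 as a terminal methylene by a double bond. On the right-hand side of each stands an open chain in which O2 links Se4 to C9, and C1 is now the terminal methylene on C5. The right-hand side has a new bond, C9-O2, and C1-Se4 is gone. Se4-O2 drops to a single bond, C9-C5 drops to a single bond, and C5-C1 rises to a double bond. One group differs between the two. The trifluoromethyl member bears a trifluoromethyl group, joined through its carbon; the tert-butoxy member bears a tert-butoxy group, joined through its oxygen. On each side this group stands on C5, an atom of both C5-C1 and C9-C5, next to C1 and C9, the carbons of the broken bond and the new one.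

Lower means further towards the negative; at 1.0 kcal/mol or less apart, two reaction energies are too close to call; either member's reaction energy is a difference between the reactant and the product, each at its lowest located minimum: right-hand side less left-hand side; the structures of reactants and products were optimised once, at B3LYP-D3(BJ)/def2-SVP, and their harmonic frequencies come from that level too; the level B3LYP-D3(BJ)/def2-SVP and the gas phase are common to the four reaction energies; the conditions behind a free energy are an ideal gas at 1 atm for each molecule, and 298.15 K.

In electronic energy the trifluoromethyl member shows a reaction energy of -18.5 kcal/mol, the tert-butoxy member one of -16.8 kcal/mol; the difference comes to 1.7 kcal/mol, and the lower value belongs to the trifluoromethyl member.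

The trifluoromethyl member's reaction energy in free energy amounts to -17.6 kcal/mol, the tert-butoxy member's to -16.3 kcal/mol; the trifluoromethyl member's reaction energy is the lower of the two, by 1.3 kcal/mol.

On paper, the tert-butoxy member's reaction forwards and the trifluoromethyl member's backwards add up to an exchange, whose energy is the tert-butoxy member's reaction energy less the trifluoromethyl member's.

Between electronic energy and free energy the shifts in reaction energy are +0.9 kcal/mol for the trifluoromethyl member, +0.5 kcal/mol for the tert-butoxy member; the difference between the two changes by 0.4 kcal/mol, from +1.7 kcal/mol to +1.3 kcal/mol.

Within the class (66 counted pairs from 59 reactions), the median shift of a reaction energy is 0.5 kcal/mol in size, the median change of a difference 0.5 kcal/mol; eight in ten differences change by 0.9 kcal/mol or less; a lower member can be named in electronic energy in 39 pairs: in free energy the same member is lower in 33, the other in none, and the call is too close in 6; this pair was itself counted for the class.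

In the case of one more pair from this class, take the difference as it stands in electronic energy and use that value in free energy: eight pairs out of ten stay within 0.9 kcal/mol; of the 39 ranked pairs the ranking survives in 33; single reaction energies are shifted no more than differences in this class: 0.5 kcal/mol against 0.5 kcal/mol in the median; the 0.9 kcal/mol reflects how the differences scatter, not how accurate the harmonic treatment is.

The rule, applied to this pair, misses by 0.4 kcal/mol, within the 0.9 kcal/mol allowed; in electronic energy as in free energy, the lower reaction energy belongs to the trifluoromethyl member.

How often such an estimate holds was counted on some computed cases of the class; for further cases it may hold less often.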